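Every atom keeps its bonding partners in this step, and start and end share one drawing. `c1cc2C(=O)[C@H](CC(=O)O)CCc2cc1NC(=O)/C=[CH:8]/[CH:6]1[CH2:2][CH2:5][NH:4][CH2:7][CH2:1]1` The moving part is the ring C1-C7-N4-C5-C2-C6, with N4 and C6 at opposite ends of it. From C6 the chain runs out through the alkene carbon C8 to the amide, the benzene ring, the ketone and the acid. What happens here is a piperidine ring leaving its chair. H4 on N4 is equatorial and C8 on C6 is equatorial in the starting chair. The coordinates and energies were computed with a neural network potential, OrbMol v2.

Working from the drawing alone, the forecaster saw a saturated amine ring with only two substituents and reasoned that leaving the chair meant crossing a half-chair-like region where several ring torsions eclipse at once, and that this strain set the barrier. It took the all-carbon ring as its reference for both the barrier and the twist-boat. Swapping one carbon for N4 seemed to remove some hydrogen-hydrogen eclipsing, as the nitrogen carries one hydrogen and a lone pair, though its shorter bonds partly offset that gain. C8 was trigonal and could stay roughly pseudo-equatorial in the twist-boat, avoiding flagpole contact, while the slim alkene could rotate to relieve strain and add only a trifle. H4 was judged small and the nitrogen's pyramid easy to adjust, adding nothing to the barrier. The remote amide, aromatic ring, ketone and acid were left out of the count, as a folded contact seemed unlikely. The forecaster therefore settled on values in the neighbourhood of the all-carbon ring for both energies.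

Now the calculation, geometry first. The ring starts as a chair and finishes as a twist-boat. The potential was trained to match ωB97M-V with def2-TZVPD. In the chair the ring's puckering amplitude is 0.59 Å, at the transition state 0.57 Å, in the twist-boat 0.75 Å. The sum of the three bond angles at N4 is about 330° in the chair, 344° at the transition state and about 330° in the twist-boat. Energies next. The zero is the starting minimum, with gas-phase electronic energy. Climbing out of the chair takes a barrier of 11.5 kcal/mol. The path was followed from a single starting conformer. For the barrier the guess was 10.4 kcal/mol, 1.1 kcal/mol too low. The second minimum sits 6.6 kcal/mol above the first. On end minus start the forecaster named 5.9 kcal/mol, which is 0.7 kcal/mol too low. The step also carries a return barrier of 4.9 kcal/mol. The step ends short of the opposite chair, which was left out.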